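The question is what happens, bond by bond, as the four-membered ring of `C[C@]1(F)C=CO1` opens to `C/C(F)=C/C=O`, and how high the barrier on the way is.

The answer starts from the reaction as drawn: `C[C@:1]1(F)[CH:5]=[CH:6][O:9]1>>C/[C:1](F)=[CH:5]/[CH:6]=[O:9]`. As drawn, from left to right, this step is a four-electron ring opening of a 2H-oxete.

At the reactant end the ring holds four atoms: C1, C5, C6 and O9. C1 is the saturated ring carbon, and it carries the methyl group and the fluorine atom besides its ring bonds to C5 and O9. C5 and C6 are the two ring carbons joined by the double bond, and each of them bears one hydrogen. O9 is the ring oxygen, bonded to C1 and to C6.

In the drawn product the ring is gone, and the four atoms form an open chain in the sequence C1, C5, C6, O9. Reading the two structures against each other gives the list of changes. O9-C1 breaks. O9-C6 rises to a double bond, C5-C1 rises to a double bond, and C6-C5 drops to a single bond. The methyl group and the fluorine atom stay on C1 in both structures.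

Now the path itself, and with it O9-C1, the bond that breaks. What follows is electronic energy at B3LYP-D3(BJ)/def2-SVP in the gas phase wherever nothing else is named, with each barrier counted from the minimum at the reactant end of the path. By bond order is meant the Wiberg bond order in the IAO basis. At the atoms O9 and C1, 2% into the stretch of the path in which the bonds change, the electronic energy at B3LYP-D3(BJ)/def2-SVP in the gas phase stands at 6.8 kcal/mol above the minimum at the reactant end of the path; O9-C1 is 1.58 Å long (bond order 0.82).

Where along the stretch does O9-C1 reach the midpoint of its change? O9-C1 reaches half of its change at 59% of the stretch of the path in which the bonds change.

Where does the transition state lie? The transition state comes at 67% of that stretch, and judged by how far the bond changes have come, the transition state is central.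

How high does the path climb? The calculation gives a barrier in electronic energy above the minimum at the reactant end of the path at B3LYP-D3(BJ)/def2-SVP in the gas phase that comes to 25.4 kcal/mol. Beside it stands a barrier in electronic energy above the minimum at the reactant end of the path at ωB97M-V/def2-TZVP//B3LYP-D3(BJ)/def2-SVP in the gas phase that comes to 29.1 kcal/mol.

How many stages does the path have? The path has a single stage.

Reading on toward the open chain, O9 and C1 are again the atoms to look at. For their bond, 98% into the stretch of the path in which the bonds change, the electronic energy at B3LYP-D3(BJ)/def2-SVP in the gas phase stands at 17.3 kcal/mol above the minimum at the reactant end of the path; O9-C1 is 2.30 Å long (bond order 0.12). At 98% of that stretch the path is not yet at its end: the energy there lies 41.8 kcal/mol above the minimum at the product end of the path. The step comes out with a -24.5 kcal/mol reaction energy in electronic energy between the minima at the two ends of the path at B3LYP-D3(BJ)/def2-SVP in the gas phase.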